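The forecaster thought of a cycloaddition at once on seeing the two structures: the five-membered ring would act as the four-carbon unit and the double bond of the other molecule as the two-carbon unit. For my own bookkeeping, partner A is `CS[c:7]1[cH:3][cH:1][cH:6]o1`, which bears C1, C3, C6 and C7, and partner B is `[CH2:8]=[C:2](C)C=O`, which bears C2 and C8. As drawn, C7 bears the methylthio group and C6 bears only a hydrogen. C2 bears the methyl and the aldehyde group, and C8 is the methylene end. C7-C8 forms and C6-C2 forms, so a bicyclic skeleton closes with the ring oxygen as a bridge of one atom.

On the barrier, the forecaster reasoned that the ring would have to surrender part of its stabilisation on the way up, so the climb should exceed that of an open-chain analogue. It reasoned that the methylthio group should help as a donor and that the aldehyde should help from the other side. The methyl on C2 was expected to be a pure penalty, since C2 would become a quaternary centre. The forecaster judged the pairing of C6 with C2 to be the electronically less good one, so it expected some extra cost from that as well.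

On the geometry, the forecaster argued that the bond to C8 should be the shorter of the two, since C8 was thought to be the open and electrophilic end and C7 was mistaken for the ring's nucleophilic end, which the methylthio donor in fact puts at the far carbon, C6. The bond at C2 was expected to trail, since that carbon would already carry two groups. The forecaster pictured both forming bonds as still long and the ring as hardly distorted, so it expected an early transition state.

Now the calculation, geometry to begin with. The reacting atoms form a ring of six atoms at the saddle point, in the exo shape, with the aldehyde carbonyl s-cis to the reacting double bond beside it, and the optimised structure shows C7-C8 measuring 1.93 Å at the transition state. The forecast of 2.15 Å for C7-C8 is 0.22 Å longer than the calculated value. The other new bond appears as C6-C2 measuring 2.39 Å. On that distance, the forecast of 2.65 Å for C6-C2 is 0.26 Å longer than the calculated value.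

Next the height of the climb, and a convention is needed for it: energies are given in electronic energy at ωB97M-V/def2-TZVP//B3LYP-D3(BJ)/def2-SVP in the gas phase, unless something else is named, and a barrier is counted from the separated molecules. Other functionals on the same geometries are worth noting down, for example a 17.0 kcal/mol barrier in electronic energy above the separated molecules at B3LYP-D3(BJ)/def2-SVP in the gas phase. I also keep a 19.2 kcal/mol barrier in electronic energy above the separated molecules at M06-2X/6-311+G(d,p)//B3LYP-D3(BJ)/def2-SVP in the gas phase. The reference value is a 22.0 kcal/mol barrier in electronic energy above the separated molecules at ωB97M-V/def2-TZVP//B3LYP-D3(BJ)/def2-SVP in the gas phase. The blind forecast of 22.0 kcal/mol for the barrier in electronic energy above the separated molecules at ωB97M-V/def2-TZVP//B3LYP-D3(BJ)/def2-SVP in the gas phase is exactly the calculated value and counts as a hit.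

What remains is where on the path the saddle point lies. A note on definitions: the charges are IAO charges and the bond orders are of Wiberg's kind, in the IAO basis, at B3LYP-D3(BJ)/def2-SVP. In these terms, C7-C8 stands at 57% of its change in bond order at the transition state, and C6-C2 stands at 30% of its change in bond order. Averaged, the two forming bonds have made 44% of their change in bond order on average. As to the position, the blind forecast that the transition state would be early does not hold: the saddle point is central.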